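`C[N+:6](=[CH2:2])[CH-:1]/[CH:8]=[CH:4]/C`

Which bonds have to be made and broken among C1, C2, C4, C8 and N6 in `C[N+:6](=[CH2:2])[CH-:1]/[CH:8]=[CH:4]/C>>C[N:6]1[CH2:2][C@@H:4](C)[CH:8]=[CH:1]1`? The step drawn here, read from left to right, is a 1,5-electrocyclisation of a C-vinyl azomethine ylide.

C2-C4 forms, and no bond breaks. N6-C2 drops to a single bond, C8-C4 drops to a single bond, and C1-C8 rises to a double bond.

What is the reactant? It is an open chain with two formal charges on bonded atoms: N6 is positive and C1 negative. N6 carries a methyl group and is double-bonded to C2, a methylene end. C1 bears one hydrogen and is joined to C8, which is double-bonded to C4, trans as drawn.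

What is the product? It is a neutral five-membered ring, running N6, C2, C4, C8, C1. C4 bears a methyl group and one hydrogen, and is a stereocentre.

Nothing was optimised in a solvent model: the gas-phase geometries are kept, and the energy in such a model is computed on them as they are; the zero of every barrier is the reactant at its lowest located minimum; the barriers told here are electronic energies, all at B3LYP-D3(BJ)/def2-SVP. This step's barrier is 12.0 kcal/mol in a conductor-like polarizable continuum model of acetonitrile and 11.8 kcal/mol in the SMD (solvation model based on density) continuum model of acetonitrile: the change of model shifts the barrier by -0.2 kcal/mol. In the class as counted, 169 steps, this change of model moves the barrier by -0.5 kcal/mol in the median; -0.6 kcal/mol to -0.3 kcal/mol covers eight of ten steps; this step is one of the counted; it lies above that span. With a further step of the class in view, the barrier in the conductor-like model of acetonitrile less 0.5 kcal/mol serves as the estimate of the one in the SMD model of acetonitrile; the margin on that is 0.2 kcal/mol, the farthest that the span runs from its median; the margin speaks of the shift alone and leaves open whether either model is right. Carried out on this step, the rule gives 12.0 kcal/mol less 0.5 kcal/mol, that is 11.5 kcal/mol; in the SMD model of acetonitrile the calculation finds 11.8 kcal/mol; the gap, 0.3 kcal/mol, lies outside the margin; the barrier in the conductor-like model of acetonitrile, left as it is, lies 0.2 kcal/mol from the value computed in the SMD model of acetonitrile: nearer than the rule's estimate.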